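Which bonds have to be made and broken to get from the left side to the right side of `[N-:8]=[N+:7]=[O:5].COC(C[C:3]#[CH:2])OC>>COC(C[c:3]1[o:5][n:7][n:8][cH:2]1)OC`?

Two bonds have to be made, O5-C3 and N8-C2. As drawn, from left to right, this step is a 1,3-dipolar cycloaddition of nitrous oxide to an alkyne. On the left stand two separate molecules. One is nitrous oxide, `[N-:8]=[N+:7]=[O:5]`, an open chain of three atoms with O5 at one end, N7 in the middle and N8 at the other end; as drawn, N7 carries a positive formal charge and N8 a negative one. The other, `[CH:2]#[C:3]CC(OC)OC`, is a terminal alkyne whose triple bond joins C2 and C3. C2 bears a hydrogen atom. C3 bears a methylene group, whose other neighbour is a carbon with two methoxy groups. On the right stands one molecule, `COC(C[c:3]1[cH:2][n:8][n:7][o:5]1)OC`. Its five-membered ring is made up of O5, N7, N8, C2 and C3, and the formal charges of N7 and N8 are gone. None of the bonds on the left breaks. O5-N7 drops to a single bond, and C3-C2 drops from a triple to a double bond in the ring as drawn.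

Both reaction energies are differences between the separate, relaxed molecules of the two sides, product side less reactant side; throughout this class two molecules become one; the geometries, the harmonic frequencies and the energies all come from one level, B3LYP-D3(BJ)/def2-SVP in the gas phase. This step's reaction energy is -47.3 kcal/mol in electronic energy and -43.5 kcal/mol with zero-point energy: a correction of +3.8 kcal/mol. The correction is a change in zero-point energy, the energy that every vibration keeps even at absolute zero: where two molecules join, part of their translation and rotation turns into new vibrations, which add to the product side's zero-point energy. Taking every class together, over 30,156 computed steps in which two molecules become one, none larger than 28 non-hydrogen atoms, the corrections have +4.5 kcal/mol as their median, and four in five of them lie from +3.4 kcal/mol to +5.6 kcal/mol; for a similar step of a class not counted here the rule by the count of molecules says: add 4.5 kcal/mol to its electronic reaction energy; margin 1.1 kcal/mol. That margin comes from the classes counted, most of them cycloadditions, and holds less often outside them. Narrowed to this class (119 counted steps) the median correction is +3.6 kcal/mol and four in five fall between +3.3 kcal/mol and +3.8 kcal/mol; the step told here stands at the upper end of that range. The class's own rule puts the reaction energy with zero-point energy of a further step of the class at its electronic reaction energy plus 3.6 kcal/mol, margin 0.3 kcal/mol (how far that range reaches from its median: at least four in five of the counted steps stay within that margin); what the margin covers is the correction's spread, not the error of a reaction energy. On this step, by the count of molecules alone, -47.3 kcal/mol plus 4.5 kcal/mol gives -42.8 kcal/mol, which lies 0.7 kcal/mol from the computed -43.5 kcal/mol: inside the count's margin of 1.1 kcal/mol. With the class known, -47.3 kcal/mol plus 3.6 kcal/mol comes to -43.7 kcal/mol, which leaves 0.2 kcal/mol to the computed -43.5 kcal/mol, inside the class's margin of 0.3 kcal/mol; the nearer estimate is the class's.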